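`O=[c:5]1[o:4][c:1](-c2ccc(OC(F)(F)F)o2)[n:3][s:6]1`

Which bonds have to break here, and which have to form? Look for C1-O4 and S6-C5 in the reaction as drawn: `O=[c:5]1[o:4][c:1](-c2ccc(OC(F)(F)F)o2)[n:3][s:6]1>>O=[C:5]=[O:4].FC(F)(F)Oc1ccc([C:1]#[N+:3][S-:6])o1`. As drawn, from left to right, this step is a loss of carbon dioxide from a 1,3,4-oxathiazol-2-one to a nitrile sulfide.

Start on the left, with the one molecule there. Its main ring has five members. You walk round it as C5, O4, C1, N3, S6 and back to C5. What sits on those atoms? C5 carries an oxygen outside the ring by a double bond, and its ring neighbours are O4 and S6. C1 is drawn double to N3 and single to O4, and its third partner is a carbon of a furan ring. That furan carbon stands next to the furan oxygen, and the carbon on the other side of that oxygen bears a trifluoromethoxy group. N3 and S6 carry no substituent, and neither has a hydrogen.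

Now take the right side, which holds two molecules. One is carbon dioxide, with C5 in the middle, joined by double bonds to O4 and to the oxygen that was outside the ring. The other is the nitrile sulfide, an open chain in which C1 carries the furan ring and N3 is bonded to S6. N3 bears a positive formal charge and S6 a negative one.

Which bonds are gone? C1-O4 breaks and S6-C5 breaks, and the ring is open. What is new? You find no pair of atoms joined on the right that stood apart on the left. C5-O4 rises to a double bond. C1-N3 rises to a triple bond.

The comparison is of electronic energies in the gas phase; each reaction energy is taken between the separate, relaxed molecules of the two sides; the geometries come from B3LYP-D3(BJ)/def2-SVP and stay the same at both levels. For this step the calculation gives a reaction energy of 8.8 kcal/mol at B3LYP/def2-SVP and of 13.3 kcal/mol at B3LYP-D3(BJ)/def2-SVP: a shift of +4.5 kcal/mol. Over 261 counted steps of this class, the shift has a median of +4.8 kcal/mol, eight of ten from +4.5 kcal/mol to +5.3 kcal/mol; this step is among those counted and lies at the lower end of that span. Given a further step of the class, its reaction energy at B3LYP/def2-SVP plus 4.8 kcal/mol stands for the one at B3LYP-D3(BJ)/def2-SVP, allowing 0.5 kcal/mol, as far as that span reaches from the median; the margin tells how well the one level can stand in for the other in this class, not how accurate either is. For this step the rule yields 8.8 kcal/mol plus 4.8 kcal/mol, that is 13.6 kcal/mol, against 13.3 kcal/mol at B3LYP-D3(BJ)/def2-SVP; the difference, 0.3 kcal/mol, is inside the margin.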